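I start at the moving part, the bond between a carbonyl carbon and a ring nitrogen. In `C1[CH2:4][N:6]([CH2:7][C@H]1[NH:5]c1ncnc2ccc(cc12)-c1ccc(nc1)OC)[C:8]([C:2]([CH3:1])(C)C)=[O:3]` (case A) that bond is C8-N6. N6 sits in a pyrrolidine ring, flanked by C7 and C4, and C8 carries a tert-butyl group through C2. In `[C:11]([N:10]1[CH2:14]c2c(C(=O)[CH2:13]1)c(C)nn2-c1cc(c(cc1)C(N)=O)NCCCOC)([CH:12]1CCCC1)=[O:9]` (case B) the bond is C11-N10. N10 sits in a piperidinone ring fused to a pyrazole, flanked by C14 and C13, and C11 carries a cyclopentyl ring through C12. What is alike? Each nitrogen holds a carbonyl and a ring carbon on either flank, and it carries no hydrogen. What differs? The outer group on the carbonyl carbon and the ring around the nitrogen.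

The step, each time, is a turn around the carbon-nitrogen bond of a tertiary amide.

In case A, H5 sits on an amine nitrogen joined to the pyrrolidine ring, and I will watch it against O3.

Coordinates and energies come from a neural network potential, OrbMol v2.

I take case A first and follow the ring carbons as they swap places. At the start C7 of case A stands on the side of O3, and at the end C4 does. At the transition state C7 and C4 of case A straddle the carbonyl plane and lean toward O3. The torsion O3-C8-N6-C4 of case A reads 58° at the saddle point, against about 140° at the start and about 0° at the end. At the saddle point the torsion O3-C8-N6-C7 of case A comes to -64°; it is about 5° at the start and about 180° at the end. What does N6 do on the way up? The sum of the three bond angles at N6 of case A goes from 348° at the start to about 335° at the transition state and to 360° at the end. And the bond that turns? At the saddle point C8-N6 of case A comes to 1.44 Å; it is 1.37 Å at the start and 1.36 Å at the end. I check the carbonyl carbon's other bonds next. C8-O3 of case A moves from 1.23 Å through 1.21 Å at the saddle to 1.22 Å. C8-C2 of case A goes from 1.54 Å at the start to 1.52 Å at the saddle point and to 1.54 Å at the end. Does H5 stay with O3? At the start H5···O3 of case A is 2.1 Å, at the saddle point 2.0 Å, at the end 4.0 Å. The group joined through C8-C2 of case A turns as well. At the start the torsion angle N6-C8-C2-C1 of case A is about -145°, at the saddle point -59°, at the end about 50°.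

Now the energy.

Energies are gas-phase electronic energy, counted from the first minimum.

I read a saddle point 9.7 kcal/mol above the start for case A.

A single starting conformer stands behind each barrier.

I also write down 8.2 kcal/mol for the reverse step of case A. The end of case A lies 1.5 kcal/mol above the start.

I move to the other drawing, with its cyclopentyl ring on the carbonyl. The side of O9 of case B is held by C14 at the start and by C13 at the end. C11-N10 of case B moves from 1.38 Å through 1.45 Å at the transition state to 1.38 Å. A turn about C11-C12 of case B comes with the motion. My notes here hold a climb of 15.8 kcal/mol to the saddle point for case B. The end minus the start of case B comes to 0.8 kcal/mol, and the two count as level.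

I pause over what stands behind these figures.

The potential approximates ωB97M-V with def2-TZVPD.

I add a caveat about the paths.

Each molecule has a single located transition state here, and more may exist.

Which of them costs more to turn?

From case A to case B the barrier goes up by 6.1 kcal/mol.

I go back to both drawings and compare them atom by atom.

These molecules differ in more than the groups next to the axis.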